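The first reaction is `N/[N:13]=[C:4]1\N[CH:11]1[CH:7]=O>>N[N:13]([CH:7]=O)[C:4]1=[CH:11]N1`, and the second reaction is `C[C:12](OC[CH:3]=[CH2:6])([OH:1])[C:8](N)=O>>C[C:12](OC[CH:3]([C:8](N)=O)[CH3:6])=[O:1]`. On each side of an arrow stand the same atoms in a new arrangement, and each drawing moves a group that contains a carbonyl carbon from one atom to another. Taken atom by atom, the drawings tell which bonds must change.

The first reaction starts from a three-membered ring of two carbons and a nitrogen. Ring carbon C4 carries a double bond out of the ring to N13, and N13 bears an amino group. Ring carbon C11 carries a hydrogen and a formyl group, whose carbon is C7. The ring nitrogen is bonded to C4 and C11 and bears a hydrogen of its own. The formyl group is the part that travels. C7-N13 forms and C11-C7 breaks, which takes the formyl carbon off the ring and puts it on the nitrogen outside the ring. In the same step C4-N13 drops to a single bond and C11-C4 rises to a double bond. The ring itself stays three-membered and keeps its three atoms, now with a double bond between its two carbons. N13 now bears three groups: the amino group, the formyl group and ring carbon C4. The product thus holds a formyl group on nitrogen and a carbon-carbon double bond inside the ring, two features absent from the reactant. Every hydrogen stays on the atom that holds it in the reactant: on the amino group, on the ring nitrogen, on C11 and on C7. In the calculation the reacting atoms C7, C11, C4 and N13 form a ring of four atoms at the transition state. The level is ωB97M-V/def2-TZVP on geometries from B3LYP-D3(BJ)/def2-SVP in the gas phase throughout; each barrier is counted from the minimum at the reactant end of the path. Temperature 298.15 K; zero-point and thermal terms from a frequency calculation at B3LYP-D3(BJ)/def2-SVP. The barrier of the first reaction, kind by kind, in kcal/mol: 72.9 (electronic energy), 70.9 (with zero-point energy), 70.7 (enthalpy), 71.3 (free energy, harmonic, 1 atm), 71.2 (free energy, low modes after Grimme, 1 M).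

The second reaction starts from an open chain. Carbon C12 bears four groups: a methyl group, a hydroxyl group made up of O1 and H1, a carboxamide group attached through C8, and an ether oxygen that carries an allyl group, whose double bond joins C3 to the end carbon C6. The remaining hydrogens sit on the methyl group, the methylene group next to the ether oxygen, the two alkene carbons and the amide nitrogen, and they stay on their atoms. Two bonds form and two break. C3-C8 forms and C12-C8 breaks, which hands the carboxamide group from C12 to C3. C6-H1 forms and O1-H1 breaks, which carries the hydroxyl hydrogen over to the end carbon of the alkene. C12-O1 rises to a double bond, and C3-C6 drops to a single bond. The product is an acetate ester: C12 holds the methyl group, the carbonyl oxygen O1 and the ether oxygen. C6 has become a methyl group on C3, and C3 also carries the carboxamide group. In the calculation the reacting atoms H1, O1, C12, C8, C3 and C6 form a ring of six atoms at the transition state. The barrier of the second reaction, kind by kind, in kcal/mol: 71.0 (electronic energy), 67.1 (with zero-point energy), 66.5 (enthalpy), 68.5 (free energy, harmonic, 1 atm), 67.9 (free energy, low modes after Grimme, 1 M). From 1 atm to 1 M neither free-energy barrier moves: in each reaction one species becomes one saddle point. Apart from the standard state, the last step moves the first reaction's barrier by -0.1 and the second's by -0.6 kcal/mol: the low modes' treatment after Grimme.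

The two drawings share one motif: a carbonyl carbon leaves the carbon that holds it and lands on a new atom. In the first reaction the travelling group is a formyl group and the new atom a nitrogen; in the second reaction the travelling group is a carboxamide group and the new atom a carbon. The first reaction has a three-membered ring on both sides of the arrow, and the second reaction has an open chain on both sides. Read across the two drawings, one or more of the bonds that form or break in the second reaction end at a hydrogen atom, in the first reaction none does; both start from one molecule and end as one; the two are paired because their electronic barriers lie within 5.0 kcal/mol, their heavy atoms within three, they share no molecule and are not of one class. In electronic energy the first reaction's barrier is the higher by 1.9 kcal/mol, in free energy (low modes after Grimme, 1 M) by 3.3 kcal/mol: the gap has grown by 1.4 kcal/mol. Zero-point energy changes the first reaction's barrier less the second's by +1.9, the step to enthalpy by +0.4, the step to free energy by -1.4 and the last step by +0.5 kcal/mol; a plus raises the first reaction's barrier against the second's. Of the four steps zero-point energy moves the gap most; among pairs of this kind (a hydrogen at the changing bonds in one reaction alone; both from one molecule to one) chosen as this one is, computed alike, in which one step leads at all, it is that step in 74 of every 100; the parts of zero-point energy and of the step to free energy have opposite signs. Zero-point energy shifts the second reaction's barrier by -3.9 and the first reaction's by -2.0 kcal/mol; the lower of the two steps is the second reaction's. In the second reaction's drawing, O1-H1, which breaks, is the bond of the hydroxyl group on C12, the carbon that also holds the carboxamide group. Before anything changes the first reaction has five bonds to hydrogen as drawn, the second eleven. Above 2,500 cm-1 the first reaction has five modes in the reactant and five at the saddle point, the second eleven and ten; in both the first count equals the number of bonds to hydrogen atoms; the second reaction has one such mode fewer at its saddle point and one bond to hydrogen that breaks, O1-H1; the first reaction has none fewer and none that breaks. The first reaction's zero-point step has +0.2 from the modes above 2,500 cm-1 and -2.2 kcal/mol from all other modes together, the second's -5.2 and +1.3 kcal/mol: the part of the modes above 2,500 cm-1 is the lower in the second reaction. As in 79 of 100 pairs of this kind, the reaction with a hydrogen among the atoms whose bonds form or break has the lower zero-point step; this share is counted over all pairs of the kind, and asks only which zero-point step is the lower. Stretches of bonds to hydrogen make up the modes above 2,500 cm-1; the second reaction's saddle point has one such stretch fewer than the reactant, that of the bond to hydrogen that breaks, and that stretch's zero-point energy comes off the barrier; of the gap of 5.4 kcal/mol that the modes above 2,500 cm-1 put between the two zero-point steps, all other modes together close 3.5 kcal/mol again.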